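`F/[CH:1]=[CH:2]/[CH:9]=[CH2:7].C1CC1[CH:8]=[O:5]>>F[C@@H:1]1[CH:2]=[CH:9][CH2:7][C@H:8](C2CC2)[O:5]1`

`[CH2:7]=[CH:9][CH:2]=[CH2:1].C1CC1[CH:8]=[O:5]>>C1CC1[C@@H:8]1[CH2:7][CH:9]=[CH:2][CH2:1][O:5]1`

One class holds both reactions shown: taken from left to right as drawn, either one is a hetero-Diels-Alder reaction of a diene with a heterodienophile.

One atom on C1 is the single change between the two structures: the fluoro member has fluorine there, and the hydrogen member has hydrogen. On the left-hand side of each reaction stand two molecules. One is a diene, a chain of four carbons in the order C1, C2, C9, C7, with double bonds at C1-C2 and C7-C9. The other is an aldehyde: C8 is double-bonded to O5 and carries a cyclopropyl ring. On the right-hand side of each reaction stands one molecule, a six-membered ring of C1, C2, C9, C7, C8 and O5. Two bonds are new there, C7-C8 and C1-O5. The three double bonds of the left-hand side are gone: C1-C2, C7-C9 and C8-O5 each drop to a single bond. C2-C9 rises to a double bond. In the fluoro member, the fluorine stands directly on C1, an atom whose bonds change: on the left it is on the end carbon of the diene, and on the right on the ring carbon bonded to O5. In the hydrogen member, a hydrogen takes that place, and C1 on the right is a methylene carbon bonded to O5.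

Both reaction energies are defined alike: the difference between the separate, relaxed molecules of the two sides, with the left-hand side subtracted; the four reaction energies are computed at B3LYP-D3(BJ)/def2-SVP for the gas phase; neither kind of energy has structures of its own: structures and harmonic frequencies are those of B3LYP-D3(BJ)/def2-SVP; which member has the lower, that is the more negative, reaction energy is said only for differences above 1.0 kcal/mol; each free energy is that of ideal gases at 1 atm and 298.15 K; where two molecules become one, the free motion of two is traded for vibration in one, and the entropy so lost puts the reaction energy in free energy above the electronic one.

In electronic energy, -30.2 kcal/mol is computed as the reaction energy of the fluoro member, -22.6 kcal/mol as that of the hydrogen member: the fluoro member is lower in reaction energy by 7.6 kcal/mol.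

In free energy the reaction energy of the fluoro member is -11.1 kcal/mol and that of the hydrogen member -4.5 kcal/mol, so that the fluoro member lies 6.6 kcal/mol lower.

On paper, the hydrogen member's reaction forwards and the fluoro member's backwards add up to an exchange, whose energy is the hydrogen member's reaction energy less the fluoro member's.

The shifts from electronic energy to free energy are +19.1 kcal/mol (the fluoro member) and +18.1 kcal/mol (the hydrogen member): the difference goes from +7.6 kcal/mol to +6.6 kcal/mol, a change of 1.0 kcal/mol.

From 470 reactions of this class 479 pairs were formed and counted: 0.3 kcal/mol is the median size of a difference's change, 18.9 kcal/mol that of a reaction energy's shift; in eight pairs out of ten the change is 0.7 kcal/mol or less; of 337 pairs with a lower member in electronic energy, that member is still the lower in free energy in 317, the other one in none, and the call is too close in 20; that count includes this pair.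

If the pair is a new one of this class, the difference in electronic energy serves as the estimate in free energy, to within 0.7 kcal/mol eight times out of ten; in 317 of the 337 ranked pairs the lower member stays the same; the 0.3 kcal/mol of a difference compares with 18.9 kcal/mol for a reaction energy on its own: at least double; the counts compare one setting with the other and give no verdict on the harmonic treatment.

The rule, applied to this pair, misses by 1.0 kcal/mol, outside the 0.7 kcal/mol allowed; and the fluoro member keeps the lower reaction energy from electronic energy to free energy.

How often such an estimate holds was counted on some computed cases of the class; for further cases it may hold less often.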